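The forecaster could see the structures, the bonds that change, the level and the medium, but it could see no number of the calculation. A synthetic chemist sketching a new pair of reagents would have about the same to go on.

The reaction on the page is `C/[CH:6]=[O+:5]/[O-:3].O=[N+]([O-])/[CH:8]=[CH:7]/C1CC1>>C[C@@H:6]1[O:5][O:3][C@@H:7](C2CC2)[C@@H:8]1[N+](=O)[O-]`. As drawn, from left to right, this step is a 1,3-dipolar cycloaddition of a carbonyl oxide to an alkene. Partner A is `C/[CH:6]=[O+:5]/[O-:3]`, which bears O3, O5 and C6, and partner B is `O=[N+]([O-])/[CH:8]=[CH:7]/C1CC1`, which bears C7 and C8. In partner A the chain runs from O3 through O5 to C6; O5 carries the formal positive charge, O3 the formal negative one, and C6 carries a methyl group and a hydrogen. In partner B, C7 and C8 are joined by the double bond, with the nitro group on C8 and a cyclopropyl ring on C7. Two bonds form in the step, C6-C8 and O3-C7. The product is a five-membered ring of three carbons and two adjacent oxygens, with the methyl, nitro and cyclopropyl groups each on its own ring carbon.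

The forecaster reasoned that O3 would be the nucleophilic end of the dipole and C6 its electrophilic end. It reasoned that the nitro group on C8 would polarize the alkene and leave C7 as the electron-poor site. From that the forecaster expected O3 to engage C7 more strongly than C6 reaches C8. At the saddle point O3-C7 should be the tighter contact, and C6-C8 should still be long. The forecaster thought of carbonyl oxides as very reactive dipoles with a small frontier orbital gap to electron-poor alkenes. The forecaster expected a low barrier above the separated molecules. It reasoned that the barrier should still exceed that of an unsubstituted alkene because two substituted ends must approach each other. The forecaster concluded that the transition state would lie early on the path.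

Now to the calculated saddle point, which has a single imaginary frequency of 169i cm-1. Of the stretching of the two forming bonds in the imaginary mode, C6-C8 makes up 49%, and of the stretching of the two forming bonds in the imaginary mode, O3-C7 makes up 51%. Take the carbon-carbon contact: the optimised structure has C6-C8 at 2.58 Å at the transition state. The forecast of 2.45 Å for C6-C8 came out 0.13 Å too short, which counts as a hit. For the oxygen-carbon contact the same structure has O3-C7 at 2.19 Å. The forecast of 2.05 Å for O3-C7 came out 0.14 Å too short, which counts as a hit. The closed ring has C6-C8 at 1.55 Å at the product end of the path and O3-C7 at 1.43 Å.

The next question is what the step costs. Energies are given in electronic energy with zero-point energy at ωB97M-V/def2-TZVP//B3LYP-D3(BJ)/def2-SVP in the gas phase, unless something else is named, and a barrier is counted from the separated molecules. For bending each partner into its saddle-point shape, the electronic distortion energy of partner A at B3LYP-D3(BJ)/def2-SVP in the gas phase, 2.3 kcal/mol, is smaller than that of partner B, 3.5 kcal/mol. Set against that bending stands an electronic interaction energy of -18.0 kcal/mol between the two distorted partners at the transition state at B3LYP-D3(BJ)/def2-SVP in the gas phase. The climb to the saddle point comes out as a 3.3 kcal/mol barrier in electronic energy with zero-point energy above the complex of the two partners at ωB97M-V/def2-TZVP//B3LYP-D3(BJ)/def2-SVP in the gas phase. Taken from the other starting point, the same saddle point has a -6.6 kcal/mol barrier in electronic energy with zero-point energy above the separated molecules at ωB97M-V/def2-TZVP//B3LYP-D3(BJ)/def2-SVP in the gas phase. The blind forecast of 4.5 kcal/mol for the barrier in electronic energy with zero-point energy above the separated molecules at ωB97M-V/def2-TZVP//B3LYP-D3(BJ)/def2-SVP in the gas phase came out 11.1 kcal/mol too high. Counted from the separated molecules this barrier is negative: the two first bind to a complex 9.9 kcal/mol below them, and the saddle point still lies below where they started. Past the saddle point the ring closes, and the whole step carries a -60.5 kcal/mol reaction energy in electronic energy with zero-point energy between the separate, relaxed molecules of the two sides at ωB97M-V/def2-TZVP//B3LYP-D3(BJ)/def2-SVP in the gas phase.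

What remains is the state of the bonds at the saddle point. Bond orders are Wiberg bond orders in the IAO basis, at B3LYP-D3(BJ)/def2-SVP. The two forming bonds show a bond order of 0.15 for C6-C8 at the transition state and a bond order of 0.25 for O3-C7. The two old bonds inside the partners show a bond order of 1.44 for C6-O5 and a bond order of 1.53 for C8-C7. On the forming side, C6-C8 has made 16% of its change in bond order, and O3-C7 has made 24% of its change in bond order. The two forming bonds have made 20% of their change in bond order on average, and the calculation puts the pair at a synchronicity of 0.78 at the transition state. The blind forecast that the transition state would be early holds: the saddle point is early.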